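In `O=[S@@:8](C(F)(F)F)[O:1][CH2:6][CH:4]=[CH2:5]>>O=[S@:8](C(F)(F)F)([CH2:5][CH:4]=[CH2:6])=[O:1]`, the sulfur S8 of the reactant carries a trifluoromethyl group, a doubly bonded oxygen and the singly bonded oxygen O1, and O1 carries an allyl group through its methylene carbon C6. The step drawn here, read from left to right, is a [2,3] rearrangement of an allyl sulfinate to an allyl sulfone. On the reactant side, C6 is joined to the methine carbon C4, and C4 is joined by a double bond to the terminal methylene carbon C5. The product is a trifluoromethyl allyl sulfone: its sulfur carries the trifluoromethyl group, two doubly bonded oxygens and an allyl group attached through C5. Sulfur has three neighbouring atoms in the reactant and four in the product. On the product side, C5-S8 is the new bond, joining the sulfur to the former alkene end. C6-O1 breaks, and the allyl group has no bond to oxygen in the product. O1-S8 rises to a double bond. C5-C4 drops to a single bond, and C4-C6 rises to a double bond. In the product, C6 is the terminal methylene carbon and C5 the methylene carbon on sulfur. At the transition state, the reacting atoms S8, O1, C6, C4 and C5 form a ring of five atoms. The geometries come from B3LYP-D3(BJ)/def2-SVP and stay the same at both levels; by reaction energy is meant the difference between the reactant and the product, each at its lowest located minimum; the energies are electronic, in the gas phase. For this step the calculation gives a reaction energy of 4.9 kcal/mol at B3LYP-D3(BJ)/def2-SVP and of -8.3 kcal/mol at ωB97M-V/def2-TZVP; the shift is -13.2 kcal/mol; the two levels give the reaction energy opposite signs. Within the class, over 97 counted steps, the same change of level shifts the reaction energy by -14.6 kcal/mol in the median, by -15.5 kcal/mol to -13.5 kcal/mol in eight of ten; this step is among those counted and lies over that span. Given a further step of the class, the reaction energy at ωB97M-V/def2-TZVP is estimated as the one at B3LYP-D3(BJ)/def2-SVP less 14.6 kcal/mol; 1.1 kcal/mol is the margin (how far that span reaches from its median); what the margin covers is the shift's spread among the counted steps, not the error of either level. This step by the rule: 4.9 kcal/mol less 14.6 kcal/mol comes to -9.7 kcal/mol, where ωB97M-V/def2-TZVP gives -8.3 kcal/mol, 1.4 kcal/mol away, outside the margin.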